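`C[C:3](=[CH2:8])[CH-:1][N+:5]#[C:4]c1cccc([N+](=O)[O-])c1>>C[C:3]1=[CH:1][N:5]=[C:4](c2cccc([N+](=O)[O-])c2)[CH2:8]1`

`COC(=O)c1ccc([C:4]#[N+:5][CH-:1][C:3](C)=[CH2:8])cc1>>COC(=O)c1ccc([C:4]2=[N:5][CH:1]=[C:3](C)[CH2:8]2)cc1`

Taken from left to right as drawn, the one reaction is a 1,5-electrocyclisation of a C-vinyl nitrile ylide and so is the other.

Both left-hand sides share one open chain: C4 is triply bonded to N5, N5 is bonded to C1, C1 to C3, and C3 is doubly bonded to the methylene carbon C8, with a methyl group as the further substituent on C3. N5 carries a formal positive charge and C1 a formal negative one. Each right-hand side is a five-membered ring of one nitrogen and four carbons. Its atoms run C4, N5, C1, C3, C8 and back to C4. The new bond is C4-C8, the one bond that forms in each reaction, and no bond breaks in either. C1-C3 rises to a double bond and C3-C8 drops to a single bond. C4-N5 is a double bond on the right-hand side in place of the triple bond on the left. The formal charges on N5 and C1 are gone from the right-hand side. The one group changed from member to member is the aryl group on C4: the 3-nitrophenyl member carries a 3-nitrophenyl group there, the 4-(methoxycarbonyl)phenyl member a 4-(methoxycarbonyl)phenyl group. On both sides of each reaction this aryl group sits directly on C4, an atom whose bonds change. The point of difference lies further off, within the aryl ring: the nitro group stands meta to the ring carbon bonded to C4, the ester group para to it.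

The structures of reactants and products were optimised once, at B3LYP-D3(BJ)/def2-SVP, and both levels use them; the reaction energies compared are electronic ones, for the gas phase; which member has the lower, that is the more negative, reaction energy is said only for differences above 1.0 kcal/mol; one definition serves both members: right-hand side less left-hand side, taken between the reactant and the product, each at its lowest located minimum. At B3LYP-D3(BJ)/def2-SVP, -45.6 kcal/mol is computed as the reaction energy of the 3-nitrophenyl member, -43.3 kcal/mol as that of the 4-(methoxycarbonyl)phenyl member: a difference of 2.3 kcal/mol, and the 3-nitrophenyl member lies lower. The 3-nitrophenyl member's reaction energy at B3LYP-D3(BJ)/def2-TZVP amounts to -43.7 kcal/mol, the 4-(methoxycarbonyl)phenyl member's to -41.4 kcal/mol: the 3-nitrophenyl member is lower in reaction energy by 2.3 kcal/mol. On paper, the 4-(methoxycarbonyl)phenyl member's reaction forwards and the 3-nitrophenyl member's backwards add up to an exchange, whose energy is the 4-(methoxycarbonyl)phenyl member's reaction energy less the 3-nitrophenyl member's. On going from B3LYP-D3(BJ)/def2-SVP to B3LYP-D3(BJ)/def2-TZVP the reaction energy of the 3-nitrophenyl member shifts by +1.9 kcal/mol, the one of the 4-(methoxycarbonyl)phenyl member by +1.9 kcal/mol: the difference stays at +2.3 kcal/mol, the same to the tenth. For 112 pairs from 98 reactions of the class, this change of level shifts a reaction energy by 1.3 kcal/mol and the difference within a pair by 0.3 kcal/mol, median sizes; in eight pairs out of ten the difference changes by at most 0.6 kcal/mol; a lower member can be named at B3LYP-D3(BJ)/def2-SVP in 81 pairs: at B3LYP-D3(BJ)/def2-TZVP the same member is lower in 79, the other in none, and the call is too close in 2; that count includes this pair. If a further pair from the class is to be judged, the difference at B3LYP-D3(BJ)/def2-SVP serves as the estimate at B3LYP-D3(BJ)/def2-TZVP, to within 0.6 kcal/mol eight times out of ten; the ranking is kept in 79 of 81 ranked pairs; one reaction energy alone shifts by 1.3 kcal/mol in the median, at least double the 0.3 kcal/mol of a difference; what is measured is the change of level, not the error of either level. In this pair the difference is the same to the tenth at both settings, within the rule's 0.6 kcal/mol; and the 3-nitrophenyl member keeps the lower reaction energy from B3LYP-D3(BJ)/def2-SVP to B3LYP-D3(BJ)/def2-TZVP.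

How often such an estimate holds was counted on some computed cases of the class; for further cases it may hold less often.

B3LYP-D3(BJ)/def2-TZVP puts the reaction energies too high: on the same geometries ωB97M-V/def2-TZVP gives -52.4 kcal/mol for the 3-nitrophenyl member and -51.0 kcal/mol for the 4-(methoxycarbonyl)phenyl member.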